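In `[O:3]=[CH2:9].[H]/N=[CH:2]/[O:7]NN>>[H]/N=[CH:2]/[O:3][CH2:9][O:7]NN`, C9-O7 and C2-O3 have to form and C2-O7 has to break: how far does the barrier of such a step shift between two kinds of calculation, and what should I allow for on a next step of its class?

The steps of one class all share one pattern of changing bonds between the same elements; in this step two carbon-oxygen bonds form, a carbon-oxygen bond breaks and a carbon-oxygen double bond becomes a single bond; the members are steps that start from two molecules, taken from a public data set and computed anew. For the class it counts which bonds change and which of them share an atom, nothing else in the molecules; no member has more than 10 non-hydrogen atoms.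

Let us take the two molecules in turn. Formaldehyde brings C9 and O3: C9 bears two hydrogens and a double bond to O3. Its partner is an uncharged open chain. At one end stands an imine nitrogen with its own hydrogen, double-bonded to C2. C2 bears one hydrogen and a single bond to O7. O7 bears a nitrogen with one hydrogen, and that nitrogen is joined to a terminal amino nitrogen. C9-O3 drops to a single bond in the same step. At the saddle point, C2, O3, C9 and O7 form a ring of four atoms. New in the product is the link from C2 through O3 and C9 to O7: O3 now bears two carbons, C9 bears two oxygens beside its two hydrogens, and O7 bears C9 where it once bore C2.

On geometries from B3LYP-D3(BJ)/def2-SVP throughout: electronic energies in the gas phase, with barriers from the separated molecules. At M06-2X/def2-TZVP this step's barrier is 56.7 kcal/mol, at ωB97M-V/def2-TZVP 55.6 kcal/mol: a move by -1.1 kcal/mol. Of its class 102 steps are computed alike: for them that move has a median of -2.1 kcal/mol, and eight of ten lie between -3.4 kcal/mol and -1.1 kcal/mol: this step lies at the upper edge of that span. A next step of this class computed alike: its barrier at M06-2X/def2-TZVP plus the class's median, give or take 1.3 kcal/mol, is what to expect at ωB97M-V/def2-TZVP: it held in eight of ten or more of these steps. Taken as it is, this step's barrier at M06-2X/def2-TZVP misses the one at ωB97M-V/def2-TZVP by 1.1 kcal/mol; once the median is added the distance is 1.0 kcal/mol (the sum: 54.6 kcal/mol): within the allowance. This step is itself among the 102 steps counted.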